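What exactly do we mean by the barrier of this step, when one saddle point can be quoted as several different numbers?

Start with the drawing: `CCC[C:8]#[C:6][C:1]1([O:4][S:2]C)CCC1>>CCC[C:8](=[C:6]=[C:1]1CCC1)[S@@:2](C)=[O:4]`. Read the left side first. C1 sits in a ring of four carbons and carries O4 and the alkyne carbon C6. O4 is bonded to S2, and S2 bears a methyl group. On the far side of the triple bond, C8 bears a propyl group. On the right side, the new C8-S2 bond forms and C1-O4 breaks. C6-C1 rises to a double bond, O4-S2 rises to a double bond, and C8-C6 drops from triple to double. As drawn, from left to right, this step is a [2,3]-sigmatropic rearrangement of a propargylic sulfenate to an allenyl sulfoxide.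

From these structures one would expect a single transition state with no intermediate. The forecaster reasoned that the carbon-oxygen bond on the substituted ring carbon should be weak. It expected that weak bond to keep the climb easy. A sulfoxide should be considerably more stable than a sulfenate ester, and the forecaster thought that this gain would carry the step clearly downhill. The forecaster judged that the allene and the exocyclic double bond would trim that gain somewhat.

Let us fix our terms before any number appears. Here the level is ωB97M-V/def2-TZVP//B3LYP-D3(BJ)/def2-SVP in the gas phase, energies are told in electronic energy and a barrier is measured from the reactant at its lowest located minimum, save where something else is named. Now the height of the climb. The step faces a barrier that comes to 25.5 kcal/mol above the reactant at its lowest located minimum, in electronic energy at ωB97M-V/def2-TZVP//B3LYP-D3(BJ)/def2-SVP in the gas phase. The blind forecast of 20.0 kcal/mol for the barrier in electronic energy above the reactant at its lowest located minimum at ωB97M-V/def2-TZVP//B3LYP-D3(BJ)/def2-SVP in the gas phase turned out 5.5 kcal/mol too low.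

Next, take the kinds of energy one at a time. Zero-point energy is the vibrational energy that a molecule keeps even at absolute zero. With that term included, the step shows a barrier that comes to 23.9 kcal/mol above the reactant at its lowest located minimum, in electronic energy with zero-point energy at ωB97M-V/def2-TZVP//B3LYP-D3(BJ)/def2-SVP in the gas phase. The thermal correction yields a barrier that comes to 23.8 kcal/mol above the reactant at its lowest located minimum, in enthalpy at ωB97M-V/def2-TZVP//B3LYP-D3(BJ)/def2-SVP in the gas phase. Going one kind further, we reach a barrier that comes to 23.8 kcal/mol above the reactant at its lowest located minimum, in free energy (harmonic, 1 atm) at ωB97M-V/def2-TZVP//B3LYP-D3(BJ)/def2-SVP in the gas phase. Treating the low modes differently leaves us with a barrier that comes to 23.9 kcal/mol above the reactant at its lowest located minimum, in free energy (low modes after Grimme, 1 atm) at ωB97M-V/def2-TZVP//B3LYP-D3(BJ)/def2-SVP in the gas phase. Changing the standard state brings a barrier that comes to 23.8 kcal/mol above the reactant at its lowest located minimum, in free energy (harmonic, 1 M) at ωB97M-V/def2-TZVP//B3LYP-D3(BJ)/def2-SVP in the gas phase.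

Now keep the geometries and change the method. One set of structures, the saddle point and the minima on both sides as optimised at B3LYP-D3(BJ)/def2-SVP, gives a barrier in electronic energy above the reactant at its lowest located minimum in the gas phase of 23.4 kcal/mol at B3LYP-D3(BJ)/def2-SVP, 23.0 kcal/mol at B3LYP/6-31G(d), 24.7 kcal/mol at PBE0-D3(BJ)/def2-SVP, 27.9 kcal/mol at ωB97X-D/6-311+G(d,p) and 25.5 kcal/mol at ωB97M-V/def2-TZVP.

Continuum solvent comes last. For acetonitrile, going from the gas phase to the SMD (solvation model based on density) continuum model of acetonitrile at B3LYP-D3(BJ)/def2-SVP, in electronic energy, moves the barrier, counted from the reactant at its lowest located minimum, by 0.2 kcal/mol: the two values count as about the same. For toluene, going from the gas phase to the SMD (solvation model based on density) continuum model of toluene at B3LYP-D3(BJ)/def2-SVP, in electronic energy, moves the barrier, counted from the reactant at its lowest located minimum, by 0.1 kcal/mol: the two values count as about the same.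

One question remains: where does the step lead? The path carries a reaction energy of 3.9 kcal/mol between the minima at the two ends of the path, in electronic energy at ωB97M-V/def2-TZVP//B3LYP-D3(BJ)/def2-SVP in the gas phase. The blind forecast of -14.0 kcal/mol for the reaction energy in electronic energy between the reactant and the product, each at its lowest located minimum at ωB97M-V/def2-TZVP//B3LYP-D3(BJ)/def2-SVP in the gas phase turned out 17.3 kcal/mol too low. By experiment this kind of rearrangement runs downhill, even where a calculation makes it uphill: in solution, propargylic sulfenates as a rule turn wholly into the allenyl sulfoxides.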